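Read off the drawn reaction `O=[C:6]1[CH2:1][CH2:4][O:5]1>>O=[C:6]=[O:5].[CH2:1]=[CH2:4]`, the reacting atoms carry the following groups. C6 is the carbonyl carbon of a cyclic ester: it carries a doubly bonded oxygen that has no label, and it is joined by single bonds to O5 and to C1. O5 is the ester oxygen, with C6 and C4 as its two neighbours. C1 and C4 are methylene groups, each with two hydrogens, and they are bonded to one another. C1 stands next to the carbonyl group; C4 stands next to the ester oxygen. No alkyl, aryl or heteroatom substituent sits on either methylene carbon, and no atom of the reactant bears a formal charge. The ring of `O=[C:6]1[CH2:1][CH2:4][O:5]1` has four atoms, C1, C4, O5 and C6, and the unlabelled oxygen is the one heavy atom outside it. The step drawn here, read from left to right, is a loss of carbon dioxide from a beta-lactone ([2+2] cycloreversion to an alkene).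

Going from left to right, the atoms are shared out between two molecules. C1-C6 breaks, which detaches the methylene carbon C1 from the carbonyl carbon. C4-O5 breaks, which detaches the methylene carbon C4 from the ester oxygen. These two ring bonds share no atom. No new link appears between atoms that were apart: every pair joined in a product is already joined in the reactant. C1-C4 rises to a double bond, and the two methylene groups leave as ethene, `[CH2:1]=[CH2:4]`, with all four hydrogens still in place. O5-C6 rises to a double bond, and C6 leaves with O5 and the unlabelled oxygen as carbon dioxide, `O=[C:6]=[O:5]`. The carbon-oxygen double bond already present on C6 is carried over as drawn into the product. C6 goes from three neighbours to two, O5 from two neighbours to one, and C1 and C4 each from two heavy-atom neighbours to one. The five heavy atoms of the reactant divide into three in one product and two in the other.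

How far a bond has come means the share that it has made of its change in Wiberg bond order between the path's two ends; energies are electronic, at B3LYP-D3(BJ)/def2-SVP, in the gas phase, counted from the minimum at the reactant end of the path. 41.0 kcal/mol up to the saddle point, -12.4 kcal/mol from end to end of the path. At the saddle point C1-C6 measures 1.84 Å (bond order 0.50) and C4-O5 measures 2.07 Å (bond order 0.26). The 142 steps of its class, computed alike, have a median of 59% for how far the two breaking bonds have come at the saddle point, and eight of ten lie between 57% and 60%; here it is 59% on the mean: this step lies at that median. These steps split at their median reaction energy, -14.7 kcal/mol: the more downhill half has its saddle points at a median of 59%, the other half at 59%: in this class the two halves do not part clearly; this step is of the less downhill half. Over 87 classes computed alike the classes' saddle points lie at a median of 27% in the most downhill third of the classes, by their median reaction energies (-107.9 kcal/mol to -31.5 kcal/mol), of 39% in the middle third and of 51% in the third at the uphill end (-9.5 kcal/mol to +39.7 kcal/mol); this step's class, at -14.7 kcal/mol, stands in the middle third; for related steps textbooks know this direction, the more downhill the earlier the saddle point, as the Hammond postulate. Of every 100 steps of this step's class 0 have the bond in C1-C6's place further along at the saddle point, 98 the one in C4-O5's place, and in 2 the two are level or no call can be made; in this step C4-O5 is the further along.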